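`C[C:4](C)([CH:6]=O)[CH2:1][C:5]#N`

Three bonds have to be made or broken here, C6-C5, C4-C6 and C1-C5, and a fourth, C4-C1, changes its order, all in one reaction: `C[C:4](C)([CH:6]=O)[CH2:1][C:5]#N>>C[C:4](C)=[CH2:1].N#[C:5][CH:6]=O`. A class means here the same pattern of bonds that form, break or change their order, between the same elements; its members are steps of two public data sets, computed anew.

The reactant, `C[C:4](C)([CH:6]=O)[CH2:1][C:5]#N`, is an open chain with an aldehyde at one end and a nitrile at the other. Two carbons stand between those groups. C4 is a quaternary carbon: it carries two methyl groups, the methylene carbon C1 and the aldehyde carbon C6. C1 carries two hydrogens and is joined to C4 and to the cyano carbon C5. C6 carries one hydrogen and a double bond to oxygen, and C5 carries a triple bond to nitrogen. As drawn, the carbon-oxygen double bond and the carbon-nitrogen triple bond appear unchanged on both sides of the arrow, and every hydrogen stays on its carbon.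

One molecule gives two. C4-C6 breaks, which takes the aldehyde carbon off the quaternary centre. C1-C5 breaks, which takes the cyano carbon off the methylene carbon. Those two freed carbons end up joined to each other: C6-C5 forms. C4-C1 rises to a double bond. C5 and C6 each have one carbon neighbour on both sides of the arrow, and in each case it is a different one.

The products are `[CH2:1]=[C:4](C)C`, isobutene, and `N#[C:5][CH:6]=O`, formyl cyanide. C4 now bears two methyl groups and C1 two hydrogens at the new double bond, while C6 keeps its hydrogen and oxygen beside C5 with its nitrogen. At the saddle point of this step, C4, C6, C5 and C1 form a ring of four atoms.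

Both barriers are electronic energies in the gas phase, counted from the minimum at the reactant end of the path, on geometries from B3LYP-D3(BJ)/def2-SVP. From B3LYP/def2-SVP to B3LYP-D3(BJ)/def2-SVP this step's barrier goes from 83.0 kcal/mol to 83.4 kcal/mol: by +0.4 kcal/mol. Eight of ten of the 413 steps of its class computed alike show a move between -1.3 kcal/mol and +0.1 kcal/mol, with a median of -0.5 kcal/mol: this step lies over the upper end of that span. A small median move, -0.5 kcal/mol: what counts on a next step of this class computed alike is the allowance, 0.8 kcal/mol around the barrier at B3LYP/def2-SVP with the median added: it held in eight of ten or more of these steps. On this step itself 83.0 kcal/mol with the median added gives 82.5 kcal/mol, 0.9 kcal/mol from the 83.4 kcal/mol at B3LYP-D3(BJ)/def2-SVP: outside that allowance; without the median added the miss is 0.4 kcal/mol; this step is itself among the 413 steps counted.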